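Look at what sits on the reacting atoms in `C[N-:2][N+:8]#[C:1]C(F)(F)F.CC(C)C[C:5]#[CH:3]>>CC(C)C[c:5]1[n:2](C)[n:8][c:1](C(F)(F)F)[cH:3]1`. On the left you have a reacting chain of three atoms. N2 carries a methyl group and the formal negative charge, N8 beside it carries the formal positive charge, and C1 at the other end, triple-bonded to N8, carries the trifluoromethyl group. Now the alkyne: C5 carries the isobutyl group, and C3, the terminal carbon, carries a hydrogen. What must you connect? Read the labels across the arrow: C1-C3 forms and N2-C5 forms. In the product, N2 with its methyl group is bonded to C5 with its isobutyl group, and C1 with its trifluoromethyl group is bonded to C3 with its hydrogen. The product has a five-membered ring.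

The step drawn here, read from left to right, is a 1,3-dipolar cycloaddition of a nitrile imine to an alkyne.

Where do the geometries come from? From B3LYP-D3(BJ)/def2-SVP: the saddle point and the minima on both sides were optimised there, and every other level here is a single point on those geometries. At the saddle point the reacting atoms form a ring of five atoms.

So what do you want to know? How high is the barrier, and what is the reaction energy? And what does each other level give for those two numbers on these structures? Unless something else is named, an energy here is an electronic energy at B3LYP-D3(BJ)/def2-SVP in the gas phase and a barrier is counted from the separated molecules. Start from the geometry's own level, where the calculation gives a barrier of 3.5 kcal/mol in electronic energy above the separated molecules at B3LYP-D3(BJ)/def2-SVP in the gas phase. Across the whole step you have a reaction energy that comes to -117.1 kcal/mol in electronic energy between the separate, relaxed molecules of the two sides at B3LYP-D3(BJ)/def2-SVP in the gas phase.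

Now take PBE0-D3(BJ)/def2-SVP. Which barrier appears there? On those geometries you get a barrier of 3.4 kcal/mol in electronic energy above the separated molecules at PBE0-D3(BJ)/def2-SVP//B3LYP-D3(BJ)/def2-SVP in the gas phase. For the whole step it yields a reaction energy that comes to -128.1 kcal/mol in electronic energy between the separate, relaxed molecules of the two sides at PBE0-D3(BJ)/def2-SVP//B3LYP-D3(BJ)/def2-SVP in the gas phase. And the shift? With B3LYP-D3(BJ)/def2-SVP as the reference, PBE0-D3(BJ)/def2-SVP//B3LYP-D3(BJ)/def2-SVP moves the barrier, counted from the separated molecules, by no more than 0.1 kcal/mol, in electronic energy in the gas phase: the two values count as about the same.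

Next comes ωB97X-D/def2-SVP. Here you find a barrier of 6.4 kcal/mol in electronic energy above the separated molecules at ωB97X-D/def2-SVP//B3LYP-D3(BJ)/def2-SVP in the gas phase. On those geometries it yields a reaction energy that comes to -126.8 kcal/mol in electronic energy between the separate, relaxed molecules of the two sides at ωB97X-D/def2-SVP//B3LYP-D3(BJ)/def2-SVP in the gas phase. With B3LYP-D3(BJ)/def2-SVP as the reference, ωB97X-D/def2-SVP//B3LYP-D3(BJ)/def2-SVP gives a barrier, counted from the separated molecules, that is 2.9 kcal/mol higher, in electronic energy in the gas phase.

The remaining level is ωB97M-V/def2-TZVP. On the same geometries you now read a barrier of 8.0 kcal/mol in electronic energy above the separated molecules at ωB97M-V/def2-TZVP//B3LYP-D3(BJ)/def2-SVP in the gas phase. For the two sides you have a reaction energy that comes to -118.6 kcal/mol in electronic energy between the separate, relaxed molecules of the two sides at ωB97M-V/def2-TZVP//B3LYP-D3(BJ)/def2-SVP in the gas phase. What is the shift this time? With B3LYP-D3(BJ)/def2-SVP as the reference, ωB97M-V/def2-TZVP//B3LYP-D3(BJ)/def2-SVP gives a barrier, counted from the separated molecules, that is 4.5 kcal/mol higher, in electronic energy in the gas phase.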